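How far along its path does the saddle point of this step lie, and how does that stand among other steps of its class?

Let us begin at the reactant end of the path, before any bond has started to change, with the step as drawn: `N#CC[CH2:7][C:1](=O)[CH:4]=[N+:9]=[N-:6]>>N#CC[CH2:7][CH:4]=[C:1]=O.[N:9]#[N:6]`. On the left stands one molecule, a diazo ketone; on the right stand two, a ketene and dinitrogen. As drawn, from left to right, this step is a Wolff rearrangement.

Take the reactant atom by atom. C1 is the carbonyl carbon: it holds a double bond to oxygen and single bonds to C7 and C4, and it bears no hydrogen. C7 is a methylene carbon. Its other neighbour is a second methylene, and that one bears the cyano group, so the cyano group stands one atom away from C7 and on no reacting atom itself. C4 bears one hydrogen and is double-bonded to N9. N9 carries the formal positive charge. N6, the terminal atom of the diazo group, carries the formal negative charge, and N9 and N6 are joined by a double bond as drawn.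

Now read across the arrow. Three bonds form or break, and two change their order. C7-C4 forms, a new bond between the methylene carbon and the carbon that carries the diazo group. C7-C1 breaks, so the chain leaves the carbonyl carbon. C4-N9 breaks, so N9 and N6 depart as a separate molecule. C1-C4 rises to a double bond, and N9-N6 becomes the triple bond of dinitrogen.

Look at what each atom bears on the right. C1 holds two double bonds, one to oxygen and one to C4, and it still has no hydrogen. C4 keeps its hydrogen and now bears the cyanoethyl chain through C7. The oxygen stays on C1. Neither the second methylene nor the cyano group has a bond that changes.

Energies are electronic, at B3LYP-D3(BJ)/def2-SVP in the gas phase, counted from the minimum at the reactant end of the path; how far a bond has come means the share made of its change in Wiberg bond order between the path's two ends. The step has a barrier of 44.3 kcal/mol and a reaction energy of -23.7 kcal/mol. The saddle point has C7-C4 at 2.21 Å (bond order 0.19), C7-C1 at 1.61 Å (bond order 0.78) and C4-N9 at 2.24 Å (bond order 0.19). The 90 steps of its class, computed alike, have a median of 40% for how far the three forming and breaking bonds have come at the saddle point, and eight of ten lie between 39% and 41%; here it is 41% on the mean: this step lies at the upper edge of that span, within a point of its end. These steps split at their median reaction energy, -23.2 kcal/mol: the more downhill half has its saddle points at a median of 40%, the other half at 40%: within a point of each other: in this class the two halves do not part; this step is of the more downhill half. Three classes, computed alike and ordered by their median reaction energies, each with that median and, behind it, the median of how far the bonds have come at its saddle points: a 1,3-dipolar cycloaddition of an azimine to an alkyne, 158 steps: -51.5 kcal/mol, 30%; this step's class, 90 steps: -23.2 kcal/mol, 40%; an azide-tetrazole ring closure, 382 steps: +0.9 kcal/mol, 36%. On a next step of this step's class allow for one point to either side of the class's median: eight of ten or more of its steps lie within that. This step's barrier is better taken from ωB97M-V/def2-TZVP, which on the same geometries gives 33.9 kcal/mol. For steps of this kind ωB97M-V/def2-TZVP puts the reaction energy about 10 kcal/mol lower than B3LYP-D3(BJ)/def2-SVP does, which would make it about -34 kcal/mol for this step. At ωB97M-V/def2-TZVP the median reaction energy for this step's class would be about -33 kcal/mol in place of -23.2 kcal/mol. At ωB97M-V/def2-TZVP the median reaction energy for the azide-tetrazole ring closure would be about -5 kcal/mol in place of +0.9 kcal/mol, so over half of the steps counted for it are downhill, not uphill.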